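`[CH:8]#[N+:6][NH-:3].CN(C)[CH:9]=[CH2:2]`

C8-C9 and N3-C2 are the two bonds to be made, and no bond is broken outright, in `[CH:8]#[N+:6][NH-:3].CN(C)[CH:9]=[CH2:2]>>CN(C)[C@@H:9]1[CH:8]=[N:6][NH:3][CH2:2]1`.

The step drawn here, read from left to right, is a 1,3-dipolar cycloaddition of a nitrile imine to an alkene.

What is the first molecule? It is the nitrile imine, a chain of three atoms: C8, N6 and N3. C8 carries one hydrogen and is joined to N6 by a triple bond. N6 carries no hydrogen and bears a formal positive charge. N3 is joined to N6 by a single bond, carries one hydrogen and bears a formal negative charge. Neither end of the chain has a substituent beyond its hydrogen.

And the second molecule? It is the alkene, with a double bond between C9 and C2. C9 carries one hydrogen and a dimethylamino group, attached through the nitrogen of that group. C2 is a methylene end, with two hydrogens and no other group. This molecule has no formal charge.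

Which atom meets which? C8, the carbon end of the chain, bonds to C9, the alkene carbon with the dimethylamino group. N3, the nitrogen end of the chain, bonds to C2, the methylene end.

What becomes of the bonds already there? C8-N6 drops to a double bond. C9-C2 drops to a single bond. N6-N3 is drawn as a single bond on both sides of the arrow.

What is new in the product? A ring of five atoms runs through C9, C8, N6, N3 and C2, and the drawn molecule carries no formal charge. In this ring N3 keeps its hydrogen, while C9 keeps the dimethylamino group and is drawn as a stereocentre.

B3LYP-D3(BJ)/def2-SVP for energies, geometries and harmonic frequencies alike, ideal gases at 298.15 K and 1 atm each; in this class two molecules meet at the saddle point, and barriers count from the separated molecules. From electronic to Gibbs free energy a barrier adds three changes: zero-point energy, thermal enthalpy, and entropy times minus the temperature. The barrier goes from 8.9 kcal/mol in electronic energy to 21.9 kcal/mol in free energy: by +13.0 kcal/mol. Two molecules become one unit at the saddle point, so free motion turns into vibration: the entropy term alone comes to +12.2 kcal/mol. 176 reactions of the class are counted: their median correction is +13.2 kcal/mol, and four of five run from +12.5 kcal/mol to +14.3 kcal/mol; here it lies inside that range. Adding 13.2 kcal/mol to the electronic barrier of each of these reactions gave the one in free energy to within 1.1 kcal/mol in at least four cases in five: the margin to keep. This reaction's own sum, 22.1 kcal/mol, misses the computed 21.9 kcal/mol by 0.2 kcal/mol: inside the margin.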